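`C[CH:1]=[N+:3]=[N-:2].C[C:5](C)=[CH:8]C1CCC1`

Two bonds have to be made, C1-C5 and N2-C8, and I write the step down right here: `C[CH:1]=[N+:3]=[N-:2].C[C:5](C)=[CH:8]C1CCC1>>C[C@@H:1]1[N:3]=[N:2][C@H:8](C2CCC2)[C:5]1(C)C`. I check the partners one by one. In `C[CH:1]=[N+:3]=[N-:2]`, C1 carries a methyl group and a hydrogen, and it is double-bonded to N3. N3 bears the formal plus charge. N2, at the end of the chain, bears the formal minus charge. In `C[C:5](C)=[CH:8]C1CCC1`, C5 carries two methyl groups, and C8 carries a hydrogen and a cyclobutyl ring. C5 and C8 are joined by the double bond. The cyclobutyl ring has four carbons and stays as drawn.

Now the other drawn changes. C1-N3 drops to a single bond. C5-C8 drops to a single bond. N3-N2 is drawn double on both sides of the arrow.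

The product `C[C@@H:1]1[N:3]=[N:2][C@H:8](C2CCC2)[C:5]1(C)C` holds a five-membered ring. I walk round it: C1, N3, N2, C8, C5, and back to C1. Both formal charges are gone from the drawing. C5 still holds its two methyl groups, and C8 still holds the cyclobutyl ring.

The step drawn here, read from left to right, is a 1,3-dipolar cycloaddition of a diazo compound to an alkene.

The drawing has given me what it can. The rest comes from the calculation. My terms come now: here the level is B3LYP-D3(BJ)/def2-SVP in the gas phase, energies are told in electronic energy and a barrier is measured from the complex of the two partners, save where something else is named. Bond orders are Wiberg bond orders in the IAO basis.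

Where on the path does the transition state lie? The transition state lies at 38% of the stretch of the path in which the bonds change. How high does it stand? The calculation gives a barrier of 19.8 kcal/mol above the complex of the two partners, in electronic energy at B3LYP-D3(BJ)/def2-SVP in the gas phase. Right beside it stands a barrier of 22.2 kcal/mol above the complex of the two partners, in electronic energy at ωB97M-V/def2-TZVP//B3LYP-D3(BJ)/def2-SVP in the gas phase. How far have the bond changes come there? Judged by how far the bond changes have come at the transition state, 33% on average (under 40% early, over 60% late), the transition state is early; the per cent of the stretch says where it lies on the way, which is another measure. I note one plain fact and walk on. The path has a single stage.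

How do C1-C5 and N2-C8 stand at the next point I pick? Once 52% of the stretch of the path in which the bonds change lies behind, the electronic energy at B3LYP-D3(BJ)/def2-SVP in the gas phase has come to 16.7 kcal/mol above the complex of the two partners; C1-C5 measures 2.12 Å (bond order 0.54), N2-C8 measures 2.12 Å (0.49). C1 and N2 are the atoms I keep watching. I take C1-C5 and N2-C8 once more: once 98% of that stretch lies behind, the energy has come to -17.9 kcal/mol; C1-C5 measures 1.63 Å (bond order 0.93), N2-C8 measures 1.65 Å (0.89).

The path goes on beyond the point at 98% of that stretch: the energy there is still 8.7 kcal/mol above the minimum at the product end of the path. For the whole step I write down a reaction energy of -26.6 kcal/mol between the minima at the two ends of the path, in electronic energy at B3LYP-D3(BJ)/def2-SVP in the gas phase. On the same geometries the more reliable ωB97M-V/def2-TZVP gives this step a reaction energy of -35.3 kcal/mol.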